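`CO/[CH:5]=[CH:7]/[CH:3]=[CH:9]/COC/[CH:6]=[CH:4]/OC`

C5-C4 and C9-C6 are the two bonds to make in `CO/[CH:5]=[CH:7]/[CH:3]=[CH:9]/COC/[CH:6]=[CH:4]/OC>>CO[C@@H:5]1[CH:7]=[CH:3][C@@H:9]2COC[C@H:6]2[C@@H:4]1OC`, and no bond has to be cut outright. As drawn, from left to right, this step is an intramolecular Diels-Alder reaction.

The starting material, `CO/[CH:5]=[CH:7]/[CH:3]=[CH:9]/COC/[CH:6]=[CH:4]/OC`, is a single open chain, and a synthetic chemist reads it from the left, group by group. A methoxy group sits on C5, which also carries one hydrogen. C5 is double-bonded to C7, C7 is single-bonded to C3, and C3 is double-bonded to C9, so C5, C7, C3 and C9 make up the four-carbon diene. C7 and C3, the inner pair, carry one hydrogen each and nothing else. C9, at the other end of the diene, carries one hydrogen and a methylene group. That methylene is bonded to the ether oxygen, the oxygen to a second methylene group, and that second methylene to C6. C6 is double-bonded to C4, and this pair is the dienophile. C6 carries one hydrogen besides the tether, and C4 carries one hydrogen and the second methoxy group.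

So the substrate brings its own link: three atoms, methylene, oxygen, methylene, run between C9 and C6. Each new bond joins like ends as drawn. C5-C4 joins the two carbons that bear methoxy groups, and C9-C6 joins the two carbons that bear the tether.

Now the bookkeeping for the remaining bonds. C5-C7 drops to a single bond, C3-C9 drops to a single bond and C4-C6 drops to a single bond, while C7-C3 rises to a double bond. No hydrogen moves and nothing leaves, so the product, `CO[C@H]1[C@@H]2COC[C@H]2C=C[C@H]1OC`, is an isomer of the starting chain.

The product has two rings that share one bond. One is a carbocycle of six carbon atoms, the other an ether ring of five atoms: the oxygen, its two methylene groups and the two carbons shared with the carbocycle. The shared bond is C9-C6, the one new bond that lies in both rings. The two methoxy groups end up on neighbouring ring carbons, C5 and C4, and C7-C3 is the one carbon-carbon double bond in the product. C5, C4, C9 and C6 are the four carbons drawn with defined stereochemistry, and each holds one hydrogen.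

How far a bond has come means the share that it has made of its change in Wiberg bond order between the path's two ends; energies are electronic, at B3LYP-D3(BJ)/def2-SVP, in the gas phase, counted from the minimum at the reactant end of the path. 27.1 kcal/mol is the barrier, -14.4 kcal/mol the reaction energy. The saddle point in numbers: C5-C4 2.30 Å (bond order 0.33) and C9-C6 2.06 Å (bond order 0.45). On the mean the two forming bonds have come 41% of their way at the saddle point; the 166 steps of its class computed alike show a median of 35%, eight of ten between 33% and 38%: this step lies over the upper end of that span. These steps split at their median reaction energy, -36.3 kcal/mol: the more downhill half has its saddle points at a median of 34%, the other half at 37%: in this class the bonds have come less far at the saddle points of the more downhill steps; this step is of the less downhill half. Three classes computed alike, in the order of their median reaction energies, each with that median and with the median of how far the bonds have come at its saddle points: this step's class, 166 steps: -36.3 kcal/mol, 35%; a hetero-Diels-Alder reaction of a diene with a heterodienophile, 614 steps: -15.4 kcal/mol, 43%; a [1,7]-sigmatropic hydrogen shift, 67 steps: -3.7 kcal/mol, 49%. A next step of this step's class has 3 points to allow for around the class's median: eight of ten or more of its steps keep within that; less far the more downhill that next step is.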